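`O[C:8](=[O:9])[CH:5]=[C:4](O)O`

Which bonds have to be made and broken among C4, C5, C8 and O9 in `O[C:8](=[O:9])[CH:5]=[C:4](O)O>>O[C:8]1=[CH:5][C:4](O)(O)[O:9]1`? The steps classed with this one are steps that start from one molecule, taken from a public data set and computed anew; they share one pattern of bonds with it: a carbon-oxygen bond forms, a carbon-carbon single bond becomes a double bond, a carbon-carbon double bond becomes a single bond and a carbon-oxygen double bond becomes a single bond. Membership goes by the changing bonds and by which of them share an atom, not by what else the molecule bears; the largest member has 9 non-hydrogen atoms.

What is the starting molecule, then? You are looking at an open chain of three carbons with a carboxylic acid group at one end. C8 is the carbon of that acid group: it carries a hydroxyl group and the doubly bonded O9. C5, in the middle, carries one hydrogen, with a single bond to C8 and a double bond to C4. C4, at the other end of the chain, carries two hydroxyl groups. Where do the changes fall? C4-O9 is the new bond, and it ties the carbonyl oxygen of the acid group to the other end of the chain. C4-C5 drops to a single bond, C8-C5 rises to a double bond, and C8-O9 drops to a single bond. What shape do you meet on the way? At the saddle point the reacting atoms form a ring of four atoms. What is new in the product? It has a four-membered ring holding one oxygen and a carbon-carbon double bond, with C4 now bearing O9 beside its two hydroxyl groups.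

Geometries from B3LYP-D3(BJ)/def2-SVP; on them electronic energies in the gas phase, barriers from the minimum at the reactant end of the path. This step's barrier is 66.8 kcal/mol at B3LYP-D3(BJ)/def2-SVP and 62.1 kcal/mol at ωB97M-V/def2-TZVP: it moves by -4.7 kcal/mol. Of its class 123 steps are computed alike: for them that move has a median of -2.1 kcal/mol, and eight of ten lie between -4.3 kcal/mol and -0.6 kcal/mol: this step lies under the lower end of that span. The class's median move, -2.1 kcal/mol, is smaller than the allowance, so it is the allowance that counts; for a next step computed alike expect the barrier at ωB97M-V/def2-TZVP within 2.2 kcal/mol of its barrier at B3LYP-D3(BJ)/def2-SVP plus the class's median: the sum lay that near in eight of ten or more of the steps counted. Left as it stands, this step's 66.8 kcal/mol at B3LYP-D3(BJ)/def2-SVP lies 4.7 kcal/mol from its barrier at ωB97M-V/def2-TZVP; with the median added the sum reads 64.7 kcal/mol and misses by 2.6 kcal/mol: outside the allowance. This step is itself among the 123 steps counted.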